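Let us put the two reactions on the board and read them slowly. In the methyl member the azide `C[N:9]=[N+:4]=[N-:5]` meets the alkyne `[CH:7]#[C:2]B(OC)OC`; in the ethyl member the azide `CC[N:9]=[N+:4]=[N-:5]` meets that same alkyne. Along the azide, N9 carries the alkyl group, N4 stands in the middle and N5 is the terminal nitrogen. On the alkyne, C2 carries the boron with its two methoxy groups, and C7 carries a hydrogen. Two bonds form, N9-C7 and N5-C2, and the reacting atoms close a ring of five atoms. The varied group therefore sits directly on an atom that gains a bond. The methyl member has a single carbon on N9; the ethyl member has a two-carbon chain there.

What would one expect from these structures alone? The forecaster reasoned that C7 bears only a hydrogen and that the chain could rotate away from the alkyne. It thought the two groups would differ minimally in space at the transition state. The forecaster argued that ethyl would be a marginally better donor than methyl, and that this should help an azide attacking the alkyne. The forecaster expected ethyl to offer slightly more contact with the alkyne in the complex, which could offset that gain. The forecaster concluded that the two barriers would come out about the same.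

Unless something else is named, an energy here is an electronic energy at ωB97M-V/def2-TZVP on geometries from B3LYP-D3(BJ)/def2-SVP in the gas phase, and a barrier is counted from the complex of the two partners. The blind forecast that the two barriers would come out about the same does not hold: the barrier in electronic energy above the complex of the two partners at ωB97M-V/def2-TZVP//B3LYP-D3(BJ)/def2-SVP in the gas phase for the methyl member, 22.1 kcal/mol, is higher than that for the ethyl member, 20.5 kcal/mol. On the gap itself, the blind forecast of 0.3 kcal/mol for the gap between the two barriers in electronic energy above the complex of the two partners at ωB97M-V/def2-TZVP//B3LYP-D3(BJ)/def2-SVP in the gas phase came out 1.3 kcal/mol too small. Going from the methyl member to the ethyl member, the barrier in electronic energy above the complex of the two partners at ωB97M-V/def2-TZVP//B3LYP-D3(BJ)/def2-SVP in the gas phase of the ethyl member lies 1.6 kcal/mol below that of the methyl member.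

Now to the transition states, one member beside the other. The charges are IAO charges and the bond orders are of Wiberg's kind, in the IAO basis, at B3LYP-D3(BJ)/def2-SVP. The group stands on N9. The bond to ask about is N9-C7, and then N5-C2 at the terminal nitrogen. How far have these two bonds come, what charge sits on each of their four atoms, and how evenly do they move? The two members are about the same in the mean share of their change in bond order that the two forming bonds have made, the charge on N9, the charge on N5, the charge on C7, the charge on C2 and the synchronicity, all at the transition state. Placing the saddle point along the path, the transition state is early in both members.

Then we follow the step to its end, where the ring stands complete in `COB(OC)c1cn(C)nn1` and `CCn1cc(B(OC)OC)nn1`. For these two products, the reaction energy in electronic energy between the minima at the two ends of the path at ωB97M-V/def2-TZVP//B3LYP-D3(BJ)/def2-SVP in the gas phase for the ethyl member, -69.3 kcal/mol, is lower than that for the methyl member, -67.9 kcal/mol.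

One pair of barriers remains for the board. The methyl member has a barrier of 18.2 kcal/mol in electronic energy above the complex of the two partners at B3LYP-D3(BJ)/def2-SVP in the gas phase for the methyl member. The ethyl member shows a barrier of 16.3 kcal/mol in electronic energy above the complex of the two partners at B3LYP-D3(BJ)/def2-SVP in the gas phase for the ethyl member.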